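Question: what happens, bond by bond along the path, when a sulfonyl azide meets an alkyne that carries an ester group?

The answer starts from the structures, and the reaction as drawn is `CS(=O)(=O)[N:3]=[N+:2]=[N-:8].CCOC(=O)[C:7]#[CH:1]>>CCOC(=O)[c:7]1[n:8][n:2][n:3](S(C)(=O)=O)[cH:1]1`. In the azide, N3 carries the methylsulfonyl group and is bonded to N2, the central nitrogen with the formal positive charge. N2 is bonded in turn to N8, the terminal nitrogen with the formal negative charge, and N8 carries no substituent. In the alkyne, C7 carries the ethyl ester group through its carbonyl carbon, and C1 carries a hydrogen atom. C1 and C7 are joined by the triple bond. The two ends of the azide chain are N3 and N8, and the two alkyne carbons are C1 and C7.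

The step drawn here, read from left to right, is a 1,3-dipolar cycloaddition of an azide to an alkyne.

As drawn, two bonds form. N3-C1 joins the nitrogen that bears the sulfonyl group to the carbon that bears the hydrogen, and N8-C7 joins the terminal nitrogen to the carbon that bears the ester group. The product holds a ring of five atoms, three nitrogens and two carbons. In that ring N2 stands between N3 and N8, and C1-C7 is the link between the two carbons. The methylsulfonyl group stays on N3, the hydrogen on C1 and the ester group on C7.

By bond order is meant the Wiberg bond order in the IAO basis, by charge the IAO charge. Unless something else is named, an energy here is an electronic energy at B3LYP-D3(BJ)/def2-SVP in the gas phase and a barrier is counted from the complex of the two partners.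

The path is now followed from the reactant end, and the atom pairs to watch are N3 with C1 and N8 with C7. In the calculation, at 25% of the stretch of the path in which the bonds change, the electronic energy at B3LYP-D3(BJ)/def2-SVP in the gas phase is 19.7 kcal/mol above the complex of the two partners, with N3-C1 at 2.15 Å (bond order 0.26), N8-C7 at 2.31 Å (0.21).

Where does the transition state lie? The transition state is reached at 30% of the stretch of the path in which the bonds change.

How far have the bond changes come there? Judged by how far the bond changes have come at the transition state, 23% on average (under 40% early, over 60% late), the transition state is early; the per cent of the stretch says where it lies on the way, which is another measure.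

How high is the barrier? The calculation gives a barrier that comes to 20.0 kcal/mol in electronic energy above the complex of the two partners at B3LYP-D3(BJ)/def2-SVP in the gas phase. Beside it stands a barrier that comes to 22.8 kcal/mol in electronic energy above the complex of the two partners at ωB97M-V/def2-TZVP//B3LYP-D3(BJ)/def2-SVP in the gas phase.

The path runs in one stage.

The same atom pairs, N3 with C1 and N8 with C7, are looked at once more. In the computed path, at 75% of the stretch of the path in which the bonds change, the electronic energy at B3LYP-D3(BJ)/def2-SVP in the gas phase is 16.6 kcal/mol below the complex of the two partners, with N3-C1 at 1.59 Å (bond order 0.95), N8-C7 at 1.72 Å (0.90).

At 75% of that stretch the path is not yet at its end: the energy there lies 47.2 kcal/mol above the minimum at the product end of the path. The calculation gives a reaction energy of -63.8 kcal/mol in electronic energy between the minima at the two ends of the path at B3LYP-D3(BJ)/def2-SVP in the gas phase.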